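Start with the drawings. Two nitrones, `[CH2:7]=[N+:5]([O-:2])CC(=O)OC` and `[CH2:7]=[N+:5]([O-:2])C1CC1`, each meet the same unsaturated aldehyde, `C/[CH:4]=[CH:6]/C=O`. In both nitrones N5 carries O2 and the methylene end C7. The third group on N5 is the one change in the pair. In one member it is a (methoxycarbonyl)methyl group, with a single carbon between N5 and the ester. In the other it is a cyclopropyl group, a three-membered ring bonded straight to N5. On the aldehyde partner, C4 carries the methyl group and C6 carries the aldehyde. Two bonds form, C7-C4 and O2-C6, and the carbon-carbon double bond C4-C6 drops to a single bond, as does the nitrone's double bond C7-N5. The varied group sits on N5, which is bonded to both C7 and O2, the two nitrone atoms that take the new bonds. It touches neither of them directly.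

The forecaster reasoned that electrons would flow from the nitrone into the aldehyde partner. It reasoned that a group helping the nitrone give up electrons should pull the barrier down. The forecaster thought that the ester arm would draw density out of the nitrone. It thought that the cyclopropyl ring would feed density toward N5. The forecaster argued that either effect would stay small, with the group acting only through N5. The forecaster concluded that the cyclopropyl member would have the lower barrier, and it guessed a figure for the gap.

Unless something else is named, an energy here is an electronic energy at ωB97M-V/def2-TZVP on geometries from B3LYP-D3(BJ)/def2-SVP in the gas phase, and a barrier is counted from the separated molecules. Each member's transition state is the endo one; the exo paths are not compared here. The blind forecast that the cyclopropyl member would have the lower barrier does not hold: the barrier in electronic energy above the separated molecules at ωB97M-V/def2-TZVP//B3LYP-D3(BJ)/def2-SVP in the gas phase for the cyclopropyl member, 13.1 kcal/mol, is higher than that for the (methoxycarbonyl)methyl member, 6.7 kcal/mol. On the size of the gap, the blind forecast of 1.5 kcal/mol for the gap by which the cyclopropyl member would lie below the other, both barriers taken in electronic energy above the separated molecules at ωB97M-V/def2-TZVP//B3LYP-D3(BJ)/def2-SVP in the gas phase, came out 7.9 kcal/mol too large. Side by side, the barrier in electronic energy above the separated molecules at ωB97M-V/def2-TZVP//B3LYP-D3(BJ)/def2-SVP in the gas phase of the (methoxycarbonyl)methyl member lies 6.4 kcal/mol below that of the cyclopropyl member.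

Now each member's transition state. The bonds to ask about are the two new ones, C7-C4 and O2-C6, one at each reacting atom bonded to N5. The bond orders are of Wiberg's kind, in the IAO basis and the charges are IAO charges, at B3LYP-D3(BJ)/def2-SVP. At the transition state of the (methoxycarbonyl)methyl member, C7-C4 is further along than O2-C6, and C7-C4 is further along than O2-C6 at the transition state of the cyclopropyl member. Along the path as a whole, the transition state is early in both members. Across the reacting atoms and the two new bonds, the two members are about the same in the mean share of their change in bond order that the two forming bonds have made, the charge on C7, the charge on O2, the charge on C4, the charge on C6 and the synchronicity, all at the transition state.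

Next comes the end of the step, with the five-membered ring closed. Here the reaction energy in electronic energy between the separate, relaxed molecules of the two sides at ωB97M-V/def2-TZVP//B3LYP-D3(BJ)/def2-SVP in the gas phase for the cyclopropyl member, -30.6 kcal/mol, is higher than that for the (methoxycarbonyl)methyl member, -32.2 kcal/mol. A second pair of barriers stands beside the first: the barrier in electronic energy above the separated molecules at B3LYP-D3(BJ)/def2-SVP in the gas phase for the (methoxycarbonyl)methyl member, -1.7 kcal/mol, is lower than that for the cyclopropyl member, 6.5 kcal/mol.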